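How high is the barrier of the step `C=N/[N+:5](C)=[C-:1]\[CH2:9][CH2:8]C>>C=N[N:5](C)[C:1](=[CH2:9])[CH2:8]C` in two kinds of calculation, and what does that leave to allow for on a next step of its class? The class of this step gathers steps that start from one molecule, drawn from a public data set and recomputed alike, in each of which, as here, a carbon-carbon bond forms, a carbon-carbon bond breaks, a carbon-carbon single bond becomes a double bond and a carbon-nitrogen double bond becomes a single bond. The sorting looks at the changing bonds and at which of them share an atom, at nothing beyond in the molecule; the members hold up to 10 non-hydrogen atoms. C8-C1 has to be made and C8-C9 has to be broken. The reactant is an open-chain molecule. As drawn, C1 has only two neighbours, N5 and C9, and bears a formal negative charge. N5 bears a formal positive charge, a methyl group and a second nitrogen, which is the nitrogen of an imine with a methylene end. A propyl chain stands on C1: C9 is its methylene next to C1, C8 is the methylene beyond it, and C8 carries the terminal methyl group. C8 and that methyl group make up an ethyl group, bonded to C9 in the reactant and to C1 in the product. N5-C1 drops to a single bond, and C1-C9 rises to a double bond. In the product the formal charges are gone, C1 bears three neighbours, namely N5, C9 and the ethyl group, and C9 is a terminal methylene. At the saddle point C1, C8 and C9 form a three-membered ring, and N5 lies outside it. Electronic energies in the gas phase, barriers from the minimum at the reactant end of the path; both levels on geometries from B3LYP-D3(BJ)/def2-SVP. Between B3LYP-D3(BJ)/def2-SVP and ωB97M-V/def2-TZVP this step's barrier moves by +2.5 kcal/mol: from 43.5 kcal/mol to 46.0 kcal/mol. Over 137 steps of the class, computed alike, that change has a median of +3.5 kcal/mol; its middle eight tenths run from +1.8 kcal/mol to +5.4 kcal/mol: this step lies inside that span. The barrier at ωB97M-V/def2-TZVP of a next step computed alike is estimated by its barrier at B3LYP-D3(BJ)/def2-SVP with the class's median added, give or take 1.9 kcal/mol: of the steps counted, eight of ten or more bear that out. Left as it stands, this step's 43.5 kcal/mol at B3LYP-D3(BJ)/def2-SVP lies 2.5 kcal/mol from its barrier at ωB97M-V/def2-TZVP; with the median added the sum reads 47.0 kcal/mol and misses by 1.0 kcal/mol: within the allowance. This step belongs to the 137 steps counted.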